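The forecaster thought first about the substituents on the two reacting molecules, and about which end of each would carry the bonding. The step as drawn is `C[N+:2](=[CH2:9])[N-:1]C(=O)C(F)(F)F.C[C:7]#[C:6]C(F)F>>C[N:2]1[CH2:9][C:6](C(F)F)=[C:7](C)[N:1]1C(=O)C(F)(F)F`. As drawn, from left to right, this step is a 1,3-dipolar cycloaddition of an azomethine imine to an alkyne. Partner A is `[CH2:9]=[N+:2](C)[N-:1]C(=O)C(F)(F)F`, which bears N1, N2 and C9, and partner B is `C[C:7]#[C:6]C(F)F`, which bears C6 and C7.

The drawing alone says a good deal. N2 carries the formal positive charge and a methyl group, and it is doubly bonded to the methylene carbon C9. N1 carries the formal negative charge and a trifluoroacetyl group. On the other molecule, C6 bears the difluoromethyl group and C7 bears a methyl group, and these two carbons share the triple bond. Two bonds form, C9-C6 and N1-C7. C9-N2 drops to a single bond, and the C6-C7 triple bond becomes a double bond. The product is a five-membered ring in which N1 and N2 stand side by side, with C9, C6 and C7 completing the ring.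

The forecaster reasoned, mistakenly, that the trifluoroacetyl group would make N1 the poorer nucleophilic end of the dipole, whereas in an azomethine imine this terminal nitrogen is the more nucleophilic end. It reasoned, again mistakenly, that C9 would carry the larger coefficient of the filled frontier orbital, when in fact N1 does. The forecaster argued, probably wrongly, that the difluoromethyl group would make C6 the more electrophilic alkyne carbon, whereas such a group usually gives that role to the far carbon, here C7. It thought that the methyl group on C7 would be mildly donating. On the forecaster's premises, the main interaction should therefore be C9 attacking C6. The forecaster expected C9-C6 to be considerably shorter than N1-C7 at the transition state, and it put a figure on each distance.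

For the barrier, the forecaster judged both molecules to be electron-poor. It reasoned that the frontier-orbital gap would not be especially small. It thought that the alkyne would be a stiff and unpolarized partner. The forecaster argued on the other side that azomethine imines would be reactive dipoles. It reasoned that trading two pi bonds for two sigma bonds would make the step strongly exothermic. The forecaster inferred a single figure for the barrier from these points. The forecaster concluded that a strongly exothermic step with both forming bonds still long should pass through an early transition state.

The questions can now be taken in turn, beginning with the geometry of the saddle point, then the bond orders there, and the energies at the close. The calculation locates a saddle point with a single imaginary frequency of 313i cm-1, and the path has a single stage.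

The optimised structure has C9-C6 measuring 2.25 Å at the transition state. The forecast of 2.20 Å for C9-C6 proved 0.05 Å too short, which counts as a hit. At the nitrogen terminus the same structure has N1-C7 measuring 2.38 Å. The forecast of 2.45 Å for N1-C7 proved 0.07 Å too long, which counts as a hit. For scale, the closed ring has C9-C6 measuring 1.52 Å at the product end of the path and N1-C7 measuring 1.43 Å. The motion across the saddle point can be read in the same two contacts: C9-C6 makes up 71% of the stretching of the two forming bonds in the imaginary mode, and N1-C7 makes up 29% of the stretching of the two forming bonds in the imaginary mode.

Distances are one measure of the electronic reorganisation, and bond orders are another. Charges are IAO charges and bond orders are Wiberg bond orders in the IAO basis, at B3LYP-D3(BJ)/def2-SVP. The new contacts carry a bond order of 0.27 for C9-C6 at the transition state and a bond order of 0.20 for N1-C7. The two bonds of the starting molecules stand at a bond order of 1.46 for C9-N2 and a bond order of 2.47 for C6-C7. Expressed as progress, C9-C6 has made 27% of its change in bond order, and N1-C7 has made 19% of its change in bond order. The calculation also assigns the structure a synchronicity of 0.83 at the transition state. The two forming bonds have made 23% of their change in bond order on average at the transition state. The blind forecast that the transition state would be early holds: the transition state is early.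

The energies remain. Unless something else is named, barriers are counted from the complex of the two partners and given in electronic energy, in the gas phase, at ωB97M-V/def2-TZVP//B3LYP-D3(BJ)/def2-SVP. The step as a whole comes with a -63.5 kcal/mol reaction energy between the minima at the two ends of the path, in electronic energy at ωB97M-V/def2-TZVP//B3LYP-D3(BJ)/def2-SVP in the gas phase. For the climb to the saddle point, the calculation gives a barrier that comes to 10.2 kcal/mol above the complex of the two partners, in electronic energy at ωB97M-V/def2-TZVP//B3LYP-D3(BJ)/def2-SVP in the gas phase. The blind forecast of 19.0 kcal/mol for the barrier in electronic energy above the complex of the two partners at ωB97M-V/def2-TZVP//B3LYP-D3(BJ)/def2-SVP in the gas phase proved 8.8 kcal/mol too high.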